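A: Look at the drawing first: `N#Cc1ccc(/[CH:6]=[CH:9]/[CH2:1][B:2](Cl)Cl)cc1>>N#Cc1ccc([C@H:6]([CH:9]=[CH2:1])[B:2](Cl)Cl)cc1`. On the left, B2 carries two chlorines and sits on the methylene carbon C1. C1 is joined to C9, and C9 is double-bonded to C6. C6 carries the benzene ring, and that ring bears a cyano group at the position opposite C6.

B: And on the right?

A: B2 sits on C6, which also holds the ring, a hydrogen and C9. C9 and C1 form a terminal vinyl group. The step drawn here, read from left to right, is a 1,3-borotropic shift of an allylboron compound.

B: Which bonds change?

A: B2-C6 forms and B2-C1 breaks. C1-C9 rises to a double bond, and C9-C6 drops to a single bond.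

B: What would one expect of the climb?

A: The forecaster pictured the empty p orbital on boron reaching for the alkene in a compact cyclic transition state. Two chlorines should sharpen that appetite and keep the barrier down. The cyano-bearing ring should withdraw pi electrons from the alkene and work against this.

B: And the energy of the step as a whole?

A: The forecaster argued that the product would lose the conjugation between ring and alkene. A monosubstituted alkene should also cost energy against a disubstituted one. The forecaster mistook the boron-carbon bond at C6 for a slightly stronger one that should repay only part of that; the bond to this secondary, benzylic carbon is in fact weaker than the one to C1. The forecaster concluded that the product would lie above the reactant.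

B: How high is the climb, then?

A: First the convention: barriers are counted from the reactant at its lowest located minimum; unless something else is named they are given in electronic energy, in the gas phase, at ωB97M-V/def2-TZVP//B3LYP-D3(BJ)/def2-SVP. The calculation finds a barrier in electronic energy above the reactant at its lowest located minimum at ωB97M-V/def2-TZVP//B3LYP-D3(BJ)/def2-SVP in the gas phase that comes to 22.7 kcal/mol. The blind forecast of 16.0 kcal/mol for the barrier in electronic energy above the reactant at its lowest located minimum at ωB97M-V/def2-TZVP//B3LYP-D3(BJ)/def2-SVP in the gas phase lies 6.7 kcal/mol under the calculated value.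

B: Is there a second place to start the count?

A: Two zeros can be named here: the reactant at its lowest located minimum, and the minimum that the path reaches at its reactant end. The path itself carries a barrier in electronic energy above the minimum at the reactant end of the path at ωB97M-V/def2-TZVP//B3LYP-D3(BJ)/def2-SVP in the gas phase that comes to 22.7 kcal/mol.

B: Now keep the geometries and vary the level.

A: On the geometries optimised at B3LYP-D3(BJ)/def2-SVP, the saddle point's and those of the minima on both sides, the barrier in electronic energy above the reactant at its lowest located minimum in the gas phase comes to 26.3 kcal/mol at B3LYP-D3(BJ)/def2-SVP, 21.1 kcal/mol at M06-2X/6-311+G(d,p), 20.3 kcal/mol at M06-2X/6-31G(d), 24.6 kcal/mol at ωB97X-D/def2-TZVP and 22.7 kcal/mol at ωB97M-V/def2-TZVP.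

B: And each against the level of the geometry?

A: For the first comparison, in electronic energy in the gas phase, the change from B3LYP-D3(BJ)/def2-SVP to M06-2X/6-311+G(d,p)//B3LYP-D3(BJ)/def2-SVP lowers the barrier, counted from the reactant at its lowest located minimum, by 5.2 kcal/mol. For the second, in electronic energy in the gas phase, the change from B3LYP-D3(BJ)/def2-SVP to M06-2X/6-31G(d)//B3LYP-D3(BJ)/def2-SVP lowers the barrier, counted from the reactant at its lowest located minimum, by 6.0 kcal/mol. For the third, in electronic energy in the gas phase, the change from B3LYP-D3(BJ)/def2-SVP to ωB97X-D/def2-TZVP//B3LYP-D3(BJ)/def2-SVP lowers the barrier, counted from the reactant at its lowest located minimum, by 1.7 kcal/mol.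

B: Where does the step lead?

A: The path closes with a reaction energy of 5.1 kcal/mol in electronic energy between the minima at the two ends of the path at ωB97M-V/def2-TZVP//B3LYP-D3(BJ)/def2-SVP in the gas phase. It also carries a reaction energy of 6.8 kcal/mol in electronic energy between the minima at the two ends of the path at B3LYP-D3(BJ)/def2-SVP in the gas phase. The two sides show a reaction energy of 4.7 kcal/mol in electronic energy between the separate, relaxed molecules of the two sides at ωB97M-V/def2-TZVP//B3LYP-D3(BJ)/def2-SVP in the gas phase. The blind forecast of 6.0 kcal/mol for the reaction energy in electronic energy between the separate, relaxed molecules of the two sides at ωB97M-V/def2-TZVP//B3LYP-D3(BJ)/def2-SVP in the gas phase lies 1.3 kcal/mol over the calculated value and counts as a hit.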